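`Cl[C:8]#[N+:4][O-:2].CC[C:9](C(C)(C)C)=[S:3]`

The question: which bonds change in this step, and what stands at its reacting atoms?

The bonds change in a ring of five atoms, C8, N4, O2, C9 and S3, and the step as drawn is `Cl[C:8]#[N+:4][O-:2].CC[C:9](C(C)(C)C)=[S:3]>>CC[C@:9]1(C(C)(C)C)[O:2][N:4]=[C:8](Cl)[S:3]1`. The step drawn here, read from left to right, is a 1,3-dipolar cycloaddition of a nitrile oxide to a thiocarbonyl group.

The left side holds two separate molecules. One is a nitrile oxide carrying chlorine: C8 bears the chlorine atom and is triply bonded to N4, N4 carries a formal positive charge, and O2, bonded to N4, carries a formal negative charge. The other is a thiocarbonyl compound, in which C9 is double-bonded to S3 and bears an ethyl group and a tert-butyl group. The right side holds one neutral molecule, a five-membered ring containing oxygen, nitrogen, sulfur and two carbon atoms.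

Two bonds are new on the product side. C8-S3 forms, joining the chlorine-bearing carbon to the sulfur atom, and O2-C9 forms, joining the oxygen atom to the carbon that bears the ethyl and tert-butyl groups. No bonded pair of atoms comes apart completely: C8-N4 drops from a triple to a double bond, and S3-C9 drops to a single bond. The formal charges on N4 and O2 are gone on the product side. C9 ends as a stereocentre, drawn in one configuration.

The class is one in which two molecules become one; the geometries, the harmonic frequencies and the energies all come from one level, B3LYP-D3(BJ)/def2-SVP in the gas phase; each reaction energy is the difference between the separate, relaxed molecules of the two sides: what the product side has, less what the reactant side has; free energies are for ideal gases at 298.15 K, each species at 1 atm. This step has an electronic reaction energy of -50.7 kcal/mol; in free energy it stands at -33.2 kcal/mol: a correction of +17.5 kcal/mol. Two molecules end as one, so free motion has turned into vibration: the entropy term alone comes to +16.1 kcal/mol; the rest of the correction, +1.4 kcal/mol, is zero-point energy and thermal enthalpy. Whatever the class, over 22,021 computed steps in which two molecules become one, the largest with 28 non-hydrogen atoms, the middle one of the corrections is +18.1 kcal/mol; four in five stay between +16.1 kcal/mol and +19.7 kcal/mol; a step of an unknown class can go by this: add 18.1 kcal/mol to its electronic reaction energy, give or take 2.0 kcal/mol. That margin comes from the classes counted, most of them cycloadditions, and does not hold for every class: many steps that join two molecules add only about 15 kcal/mol. Counting this class alone, 71 steps give a median correction of +16.5 kcal/mol, four in five between +15.3 kcal/mol and +18.0 kcal/mol; this step's own correction lies inside that range. To estimate the reaction energy in free energy of a further step of this class, add 16.5 kcal/mol to its electronic reaction energy and allow 1.5 kcal/mol, as far as that range reaches from the median; what the margin covers is the correction's spread, not the error of a reaction energy. For this step the count of molecules alone leads to -32.6 kcal/mol, the calculation to -33.2 kcal/mol: a gap of 0.6 kcal/mol, inside the count's margin of 2.0 kcal/mol. The class's rule, worked likewise: -50.7 kcal/mol plus 16.5 kcal/mol gives -34.2 kcal/mol, 1.0 kcal/mol from the computed -33.2 kcal/mol, inside the class's margin of 1.5 kcal/mol; on this step the rule by the count of molecules is the closer of the two.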